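Student: My selenoxide carries a cyclopropyl group on the allyl unit and ends up with oxygen bonded to carbon: what happens on the way, and how high is the barrier?

Tutor: Let us begin with the drawing: `C[Se@:4]([CH2:6][C:5](C1CC1)=[CH2:7])=[O:8]>>C[Se:4][O:8][CH2:7][C:5](C1CC1)=[CH2:6]`. On the left, Se4 carries three groups: a methyl group, the oxygen O8 and the methylene carbon C6. C6 is joined to C5, which bears the cyclopropyl group and a double bond to the terminal methylene carbon C7. Neither side carries a formal charge as drawn. On the right, O8 stands between Se4 and C7, and the double bond runs from C5 to C6. The methyl group is still on Se4 and the cyclopropyl group is still on C5.

Compare the two sides bond by bond. C7-O8 forms and C6-Se4 breaks. C5-C6 rises to a double bond, C7-C5 drops to a single bond, and Se4-O8 drops to a single bond. So C7, a terminal alkene carbon on the left, carries oxygen on the right, and C6, which carries selenium on the left, is the terminal alkene carbon on the right.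

As drawn, from left to right, this step is a [2,3]-sigmatropic rearrangement of an allylic sulfoxide or selenoxide (the Mislow-Evans type). At the transition state the reacting atoms Se4, C6, C5, C7 and O8 form a ring of five atoms.

Now we can follow the path. Unless something else is named, an energy here is an electronic energy at B3LYP-D3(BJ)/def2-SVP in the gas phase and a barrier is counted from the minimum at the reactant end of the path. Bond orders are Wiberg bond orders in the IAO basis. Along the path the bonds change in one stage.

Take C7-O8 and C6-Se4 in the calculation: 2% into the stretch of the path in which the bonds change, the electronic energy at B3LYP-D3(BJ)/def2-SVP in the gas phase stands at 2.4 kcal/mol above the minimum at the reactant end of the path; C7-O8 is 2.85 Å long (bond order 0.04), C6-Se4 is 2.09 Å long (0.74).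

Where does the transition state lie? The transition state is reached at 51% of the stretch of the path in which the bonds change. And how far have the two bonds changed in order there? At the transition state the two forming and breaking bonds stand, on average, at 41% of their change in bond order; under 40% counts as early and over 60% as late, so it is central; the per cent of the stretch measures something else, the place on the way.

How high is the climb to that point? The calculation gives a 10.1 kcal/mol barrier above the minimum at the reactant end of the path, in electronic energy at B3LYP-D3(BJ)/def2-SVP in the gas phase. Right beside it stands an 18.5 kcal/mol barrier above the minimum at the reactant end of the path, in electronic energy at ωB97M-V/def2-TZVP//B3LYP-D3(BJ)/def2-SVP in the gas phase.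

Now turn again to C7-O8 and C6-Se4: 74% into the stretch of the path in which the bonds change, the electronic energy at B3LYP-D3(BJ)/def2-SVP in the gas phase stands at 4.5 kcal/mol above the minimum at the reactant end of the path; C7-O8 is 1.77 Å long (bond order 0.67), C6-Se4 is 2.69 Å long (0.18). The path goes on beyond the point at 74% of that stretch: the energy there is still 23.5 kcal/mol above the minimum at the product end of the path. For the whole step the calculation gives a -19.0 kcal/mol reaction energy between the minima at the two ends of the path, in electronic energy at B3LYP-D3(BJ)/def2-SVP in the gas phase.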